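The question is which bonds change in `F[C:7]F.COC(=O)c1ccc([C:4]#[C:5]C(F)(F)F)cc1>>COC(=O)c1ccc([C:4]2=[C:5](C(F)(F)F)[C:7]2(F)F)cc1` and how high the barrier of this step is.

C7-C4 and C7-C5 have to be made, and C4-C5 drops from a triple to a double bond; no bond breaks outright. One partner is difluorocarbene: C7 carries two fluorine atoms, has two bonds in all and bears no formal charge. The other partner is an alkyne with two different ends. C4 is joined to a six-membered carbon ring, and that ring carries a methyl ester group at the para position. C5 is joined to a trifluoromethyl group.

Counting bonds as drawn settles the changes. In the alkyne, C4 has four bonds, one to the ring and three to C5, and C5 has four, one to the trifluoromethyl carbon and three to C4. In the product, C4 has one bond to the ring, two to C5 and one to C7. C5 has one to the trifluoromethyl carbon, two to C4 and one to C7. C7 now has four as well: two to fluorine, one to C4 and one to C5. Each alkyne carbon trades one of the three bonds between them for one bond to C7.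

Nothing else changes as drawn. No hydrogen moves, no atom leaves, and the six-membered ring, the ester group and the trifluoromethyl group come through as they stand. Every atom of the two reactants ends up in one product, and this step is an addition. The product as drawn holds a three-membered carbon ring, a cyclopropene. Its saturated ring member bears the two fluorine atoms, and its double bond carries the six-membered ring at one end and the trifluoromethyl group at the other. The two new bonds are different bonds as drawn: C7-C4 ends at the carbon bearing the six-membered ring, C7-C5 at the carbon bearing the trifluoromethyl group.

Each number in a solvent rests on single points at the gas-phase geometries, in electronic energy at B3LYP-D3(BJ)/def2-SVP, and is set against the gas phase; the barrier is counted from the complex of the two partners; up to 0.5 kcal/mol counts as about the same. For this step the calculation finds a barrier of 3.9 kcal/mol in the gas phase. In acetonitrile the conductor-like model raises the barrier by 0.3 kcal/mol and SMD lowers it by 0.1 kcal/mol: both count as about the same as in the gas phase. In toluene the conductor-like model raises the barrier by 0.2 kcal/mol and SMD lowers it by 0.5 kcal/mol: both count as about the same as in the gas phase. Between the two solvents in the conductor-like model the barrier differs by 0.1 kcal/mol, which counts as about the same. Charges are IAO charges. The labelled atoms are C7, the carbene carbon, and the alkyne carbons C4 and C5: C7-C4 and C7-C5 form, and C4-C5 drops to a double bond. Signs aside, the labelled atoms bear about as much charge at the transition state as at the reactant end of the path. Of every 100 steps computed alike whose labelled atoms bear about as much charge, signs aside, at the transition state, acetonitrile in the conductor-like model lowers the barrier in 46, leaves it about the same in 36 and raises it in 18: this step is one of the 36 with about the same barrier; in SMD acetonitrile leaves this step's barrier about the same.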